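What could the forecaster see, and what not? It saw the drawn structures and the bonds that change, and it saw none of the calculation's numbers. The reaction as drawn is `c12cc(ccc1CCCN(C2)c1nc2c(cc(C)cc2)c(NCC(C)(C)[NH2+:8][C@@]([O-:3])(Oc2ccccc2)OC(C)(C)C)c1)F.c1cc[nH:9][c:4](=[O:10])c1>>O([C@]([OH:3])(Oc1ccccc1)[NH:8]C(C)(C)CNc1cc(nc2ccc(C)cc12)N1CCCc2c(cc(F)cc2)C1)C(C)(C)C.[OH:10][c:4]1[n:9]cccc1`. The step is a proton relay through 2-pyridone that turns a zwitterionic tetrahedral adduct into the neutral one. On the left, N8 bears a formal plus charge and O3 a formal minus charge, and both are bonded to the same carbon, which also carries the phenoxy and tert-butoxy oxygens. H8 stands on N8. In the pyridone, H9 stands on N9 and O10 stands on C4. What must change is plain from the drawing. Two bonds form, O3-H9 and H8-O10, and two break, N8-H8 and N9-H9. On the right, the former H9 sits on O3 and the former H8 sits on O10, and the pyridone has become its hydroxypyridine tautomer.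

What can be reasoned from that alone? The forecaster reasoned that two charges so close together in the gas phase would be very unfavourable, but it mistook the cause, which is the separation of opposite charges and not their closeness. It expected a reactant high in energy and a strongly downhill collapse of the charges. The forecaster argued that such a large driving force should press the barrier down. It assumed that the loss of zero-point energy in the two stretching modes would shrink the barrier further in free energy.

And where should H8 stand at the transition state? The forecaster pictured H8 as the proton in motion at that point. The forecaster thought that ammonium would be the weaker acid, which is true against O-protonated pyridone but mistaken against the less acidic N-H of the drawn pyridone, and that the step would be exergonic. It expected H8 to sit nearer N8 for those reasons. It expected N8-H8 to be moderately stretched and H8-O10 to be the longer of the two.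

Before any number is trusted, one has to ask what kind of calculation stands behind it. A neural network potential named OrbMol v2 produced both geometries and energies. Gas-phase free energy (1 atm, 298 K, Grimme's treatment of low modes) is meant, counted from the minimum on the reactant side; at the reactant end the molecules form a single complex.

What energy separates the two sides? The step as drawn has a reaction energy of -1.5 kcal/mol from the first minimum to the last, with the products still together as one complex. At this level and between these minima, the step is less downhill than the forecaster expected. How high does the barrier lie? The computation shows a barrier that comes to 1.1 kcal/mol. The blind guess of 2.5 kcal/mol for the barrier ended up 1.4 kcal/mol too high. The start is one located arrangement of the partners, in one conformer, which need not be the lowest.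

Which lengths mark the two sides? The reactant has N8-H8 measuring 1.04 Å in the path's first minimum and N9-H9 at 1.05 Å in the path's first minimum. The product has an O3-H9 distance of 0.99 Å at the path's end and H8-O10 at 1.01 Å at the path's end.

What lies between those two pictures? Bond orders are of Wiberg's kind, taken from GFN2-xTB. Around H9 the saddle point shows N9-H9 at 1.34 Å in the transition state and O3-H9 at 1.16 Å at the saddle. The same structure carries N9-H9 with a bond order of 0.37 and O3-H9 with a bond order of 0.49. The pyridone ring contributes O10-C4 with a bond order of 1.39. Around H8 the structure carries N8-H8 with a bond order of 0.72 and H8-O10 with a bond order of 0.16.

What length goes with N8-H8? The computed structure has an N8-H8 length of 1.09 Å at the saddle. The guess of 1.18 Å for N8-H8 came out 0.09 Å too long. N9-H9 in the transition structure, 1.34 Å, is longer than N8-H8, 1.09 Å. The guess that H8 would be the proton in motion did not hold, as it is H9 that is in mid-transfer at the saddle.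

That leaves the bond that forms to O10. The transition state has H8-O10 of length 1.54 Å in the transition state. The forecast of 1.38 Å for H8-O10 proved 0.16 Å too short. The potential imitates ωB97M-V in def2-TZVPD. The energy of the saddle point was lowered by three tenths of a kcal/mol, a shift fitted to DFT on like steps.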